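Two bonds have to be made in `O=c1o[cH:2][c:8](C(F)(F)F)[cH:7][cH:6]1.C[C:3]#[C:5]Br>>C[C:3]1=[C:5](Br)[C@@H:2]2OC(=O)[C@H:6]1[CH:7]=[C:8]2C(F)(F)F`: C6-C3 and C2-C5. As drawn, from left to right, this step is a Diels-Alder reaction of a 2-pyrone with an alkyne. In the pyrone ring, C2 carries the ring oxygen, C6 stands next to the carbonyl carbon, and C8 bears the trifluoromethyl group; in the alkyne, C3 carries the methyl group and C5 the bromine. The new bonds tie C2 and C6 to the two alkyne carbons, and the ring oxygen and the carbonyl carbon end up as a bridge in the bicyclic product. No bond breaks as drawn; instead, the bonds already present are redrawn. C7-C8 rises to a double bond, C6-C7 drops to a single bond, C8-C2 drops to a single bond, and the triple bond C3-C5 becomes a double bond.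

How high is the saddle point between these structures? How many numbers can rightly be called its barrier, and how far apart do they stand? What follows is electronic energy at ωB97M-V/def2-TZVP on geometries from B3LYP-D3(BJ)/def2-SVP in the gas phase wherever nothing else is named, with each barrier counted from the separated molecules. On that footing the saddle point presents a barrier of 22.9 kcal/mol in electronic energy above the separated molecules at ωB97M-V/def2-TZVP//B3LYP-D3(BJ)/def2-SVP in the gas phase. This is the bare value, with no motion of the nuclei in it.

Nuclear motion enters next. With zero-point energy included, the step has a barrier of 23.7 kcal/mol in electronic energy with zero-point energy above the separated molecules at ωB97M-V/def2-TZVP//B3LYP-D3(BJ)/def2-SVP in the gas phase. Going from electronic energy to electronic energy with zero-point energy at B3LYP-D3(BJ)/def2-SVP in the gas phase moves the barrier, counted from the separated molecules, by 0.8 kcal/mol, which counts as about the same. The enthalpy of activation is the heat content of the saddle point at constant pressure, counted from that of the starting molecules. The step then has a barrier of 23.3 kcal/mol in enthalpy above the separated molecules at ωB97M-V/def2-TZVP//B3LYP-D3(BJ)/def2-SVP in the gas phase. Going from electronic energy to enthalpy at B3LYP-D3(BJ)/def2-SVP in the gas phase moves the barrier, counted from the separated molecules, by 0.4 kcal/mol, which counts as about the same.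

Two further choices come next: how the vibrations are treated and which standard state is taken. The calculation arrives at a barrier of 35.9 kcal/mol in free energy (harmonic, 1 atm) above the separated molecules at ωB97M-V/def2-TZVP//B3LYP-D3(BJ)/def2-SVP in the gas phase. Going from electronic energy to free energy (harmonic, 1 atm) at B3LYP-D3(BJ)/def2-SVP in the gas phase raises the barrier, counted from the separated molecules, by 13.0 kcal/mol. A different treatment of the low modes leads to a barrier of 36.7 kcal/mol in free energy (low modes after Grimme, 1 atm) above the separated molecules at ωB97M-V/def2-TZVP//B3LYP-D3(BJ)/def2-SVP in the gas phase. Going from electronic energy to free energy (low modes after Grimme, 1 atm) at B3LYP-D3(BJ)/def2-SVP in the gas phase raises the barrier, counted from the separated molecules, by 13.8 kcal/mol. The standard state is a separate choice. With the harmonic modes, changing it brings a barrier of 34.0 kcal/mol in free energy (harmonic, 1 M) above the separated molecules at ωB97M-V/def2-TZVP//B3LYP-D3(BJ)/def2-SVP in the gas phase. With the other treatment of the low modes, the same change brings a barrier of 34.8 kcal/mol in free energy (low modes after Grimme, 1 M) above the separated molecules at ωB97M-V/def2-TZVP//B3LYP-D3(BJ)/def2-SVP in the gas phase.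

Where does the step lead? The step has a -39.5 kcal/mol reaction energy in electronic energy between the minima at the two ends of the path at ωB97M-V/def2-TZVP//B3LYP-D3(BJ)/def2-SVP in the gas phase. The step also has a -35.3 kcal/mol reaction energy in electronic energy between the minima at the two ends of the path at B3LYP-D3(BJ)/def2-SVP in the gas phase.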